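`C=[C:4]([O:6]C)/[CH:2]=[C:9](\C)O`

A methoxy group sits on C4, a hydroxyl group and a methyl group sit on C9, and C2, which carries one hydrogen, stands between these two carbons: `C=[C:4]([O:6]C)/[CH:2]=[C:9](\C)O>>C=[C:4]=[CH:2][C@@:9](C)(O)[O:6]C`. A carbon-oxygen bond forms, a carbon-oxygen bond breaks, a carbon-carbon single bond becomes a double bond and a carbon-carbon double bond becomes a single bond: this step and the other members of its class, steps that start from one molecule, taken from two public data sets and computed anew, share this pattern of bonds. Membership goes by the changing bonds and by which of them share an atom, not by what else the molecule bears; the largest member has 10 non-hydrogen atoms. The reactant is an open-chain diene: a methylene end is double-bonded to C4, C4 is singly bonded to C2, and C2 is double-bonded to C9. Read by its oxygens, the molecule holds an enol ether unit at C4, through O6, and an enol unit at C9, through the hydroxyl group. O6 carries a methyl group of its own. Four bonds change between the labelled atoms. C4-O6 breaks and C9-O6 forms, in the same step, so O6 passes from C4 to C9. C9-C2 drops to a single bond, and C4-C2 rises to a double bond. The reacting atoms C9, C2, C4 and O6 form a ring of four atoms at the saddle point. The product is a cumulated diene: C4 now bears two double bonds, one to the methylene carbon and one to C2, and C9 now bears four single bonds, to the methyl group, the hydroxyl group, O6 and C2. The two barriers are taken from the minimum at the reactant end of the path; one level serves throughout, B3LYP-D3(BJ)/def2-SVP in the gas phase, for geometries and harmonic frequencies too; in this class one molecule passes through the saddle point. Zero-point energy is what a molecule's vibrations keep at absolute zero; a barrier takes in its change from starting point to saddle point. For this step the calculation gives 64.5 kcal/mol in electronic energy and 61.9 kcal/mol with zero-point energy: its correction is -2.6 kcal/mol. Counted over 284 of the class's steps, the correction has a median of -2.5 kcal/mol; the middle four fifths reach from -3.2 kcal/mol to -1.6 kcal/mol; the step told here lies inside that range. For a further step of the class: its electronic barrier less 2.5 kcal/mol, margin 0.9 kcal/mol: enough in at least four of five counted steps. For this step the median correction gives 62.0 kcal/mol, the computed barrier 61.9 kcal/mol: a gap of 0.1 kcal/mol, inside the margin.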